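Let us start with what is on the board. The methyl member is `C/[C:5]([C:1](N)=[C:6]=O)=[CH:2]/N`, and it closes to `C[C:5]1=[C:1](N)[C:6](=O)[C@H:2]1N`. The hydrogen member is `N[C:1](=[C:6]=O)/[CH:5]=[CH:2]\N`, and it closes to `N[C:1]1=[CH:5][CH:2](N)[C:6]1=O`. In both, C1 carries an amino group and is joined to the ketene carbon C6. C2 carries the other amino group. C5 stands between C1 and C2. One new bond is drawn: C2-C6 forms, and the reacting atoms make a ring of four atoms. In the drawings C1-C6 drops to a single bond, C1-C5 rises to a double bond, and C5-C2 drops to a single bond.

What have we changed? Only the group on C5, methyl in one case and hydrogen in the other. C5 is bonded to C2, one end of the new bond, but it takes no part in that bond itself.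

What would one say from the structures alone? The forecaster reasoned that a methyl group on C5 would push some electron density into the alkene and would give a small help to the overlap with C6. It also thought that the methyl group and the amino group on C1 would press on each other in the reactant, and that ring closure would spread them apart. The forecaster argued that substitution on the chain should tilt the reactant toward the arrangement needed for closure. It expected all these effects to be small and to point one way, with the methyl member getting the lower barrier by a small margin.

Now we need energies, and a convention for them: barriers are counted from the minimum at the reactant end of the path; unless something else is named they are given in electronic energy, in the gas phase, at ωB97M-V/def2-TZVP//B3LYP-D3(BJ)/def2-SVP. On which member sits where, the blind forecast that the methyl member would have the lower barrier holds: the barrier in electronic energy above the minimum at the reactant end of the path at ωB97M-V/def2-TZVP//B3LYP-D3(BJ)/def2-SVP in the gas phase for the hydrogen member, 32.8 kcal/mol, is higher than that for the methyl member, 28.5 kcal/mol. From one member to the other, the calculation gives that the barrier in electronic energy above the minimum at the reactant end of the path at ωB97M-V/def2-TZVP//B3LYP-D3(BJ)/def2-SVP in the gas phase of the methyl member lies 4.3 kcal/mol below that of the hydrogen member. On the size of the gap, the blind forecast of 1.5 kcal/mol for the gap by which the methyl member would lie below the other, both barriers taken in electronic energy above the minimum at the reactant end of the path at ωB97M-V/def2-TZVP//B3LYP-D3(BJ)/def2-SVP in the gas phase, came out 2.8 kcal/mol too small.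

Next we look at the two transition states side by side. A word on the measures: the bond orders are of Wiberg's kind, in the IAO basis and the charges are IAO charges, at B3LYP-D3(BJ)/def2-SVP. According to the calculation, the transition state is early in both members. For the new bond and its two ends, the calculation finds that the two members are about the same in the C2-C6 distance, the charge on C6 and the charge on C2, all at the transition state.

That leaves where the step ends. Here the calculation gives that the reaction energy in electronic energy between the minima at the two ends of the path at ωB97M-V/def2-TZVP//B3LYP-D3(BJ)/def2-SVP in the gas phase for the methyl member, -13.0 kcal/mol, is lower than that for the hydrogen member, -8.8 kcal/mol.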